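Look at what sits around the reacting atoms in this drawing: `C(c1ncc([c:2]n1)N(C[CH:8]=[CH2:3])C(=O)CCc1nc(no1)-c1ccc(F)cc1Cl)(C)(C)C>>c1nc(C(C)(C)C)n[c:2]2[CH2:3][CH:8]CN(C(CCc3onc(n3)-c3c(cc(F)cc3)Cl)=O)c21`. What do you see on C2? It is a ring carbon with the unpaired electron and no hydrogen, flanked by a ring nitrogen and by the ring carbon that bears the amide nitrogen. That amide nitrogen carries the allyl group, and C8 is the inner alkene carbon of that group, while C3 is its terminal methylene. Which bonds change? C3-C2 forms, and C3-C8 falls to a single bond, and the product carries its unpaired electron on C8. As drawn, the step is an attack of an aryl radical on an allyl group that makes a six-membered ring.

What would you predict from the structures alone? The forecaster reasoned that an aryl radical should be very reactive. It thought the neighbouring ring nitrogen would make this one more electrophilic. The forecaster reasoned that addition to a terminal alkene carbon should be intrinsically easy. The short tether would add some cost, because the far alkene carbon must reach the axis of the radical orbital. Freezing the allyl rotors should cost some further free energy. The forecaster expected an early transition state, with the forming C3-C2 bond slightly tighter than in an unconstrained addition because of the ring constraint.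

Now the geometry. The reactant has a C3-C8 separation of 1.32 Å at the start of the path. How far apart are the two carbons at the saddle point? The optimised structure has C3-C2 at 2.25 Å at the saddle, beside C3-C8 measuring 1.35 Å in the transition structure. The forecast of 2.30 Å for C3-C2 was 0.05 Å too long. On the product side you find C3-C2 of length 1.50 Å at the product end of the path, beside C3-C8 of length 1.49 Å in the path's last minimum.

And how high is the climb? Here the measure is gas-phase free energy (1 atm, 298 K, low modes after Grimme), from the reactant-side minimum. The energies and structures were taken from OrbMol v2, a neural network potential. The computation returns a barrier of 8.8 kcal/mol. The blind guess of 8.5 kcal/mol for the barrier ended up 0.3 kcal/mol too low. For the step as a whole, you have a -31.3 kcal/mol reaction energy, from the first minimum to the last. One initial conformer underlies the barrier. The potential imitates ωB97M-V with def2-TZVPD.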